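`C[C:7](C)=[CH:9]/[N:3]=[C:8](/N)[CH3:1]>>C[C:7](C)(/[CH:9]=[N:3]\[C-:8]=[NH2+])[CH3:1]`

As drawn, the reactant is an amidine whose imine nitrogen bears a dimethyl-substituted vinyl group, and the amidine carbon holds an amino group and a methyl group. In the product that methyl group sits on the former alkene terminus, now a tert-butyl carbon, beside a carbon-nitrogen double bond. C1-C7 forms and C1-C8 breaks. Is it the amidine carbon, the one that gives up its methyl group, whose charge changes most on the way to the transition state?

In e, and in the order reactant end of the path, transition state, product end, the labelled atoms bear these IAO charges, at B3LYP-D3(BJ)/def2-SVP: C8 0.27, 0.11, -0.05; C1 -0.42, -0.45, -0.38; C7 -0.03, 0.04, 0.04; C9 -0.06, -0.06, -0.06; N3 -0.34, -0.25, -0.13.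

C8 is the carbon between the imine nitrogen and the amino group, drawn neutral in the reactant and with a formal negative charge in the product, next to a nitrogen drawn as a cation; in the calculation, on the way to the transition state C8 has become more negative by 0.16 e: the largest such shift among the labelled atoms. Of the whole shift in charge on the labelled atoms about half lies before the transition state.

The Wiberg bond orders (IAO basis, at B3LYP-D3(BJ)/def2-SVP) of bonds that change, again at the reactant end of the path, the transition state and the product end: C1-C7 0.01, 0.48, 0.99; C1-C8 1.00, 0.39, 0.01; C7-C9 1.76, 1.32, 0.96; C9-N3 1.13, 1.42, 1.72. As drawn, N3-C8 also goes from double to single, and the bond from C8 to the amino nitrogen from single to double.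

The migrating methyl carbon C1 is bound to C8 at the reactant end of the path and to C7 at the product end, and between these two termini lie the bonds C7-C9 and C9-N3 of the vinyl-imine chain. Along this chain, the bonds that form or break have come about equally far at the transition state: between 48% and 61% of their change in bond order.

For the passage of the methyl group from C8 to C7 the computed path shows an 87.0 kcal/mol barrier in electronic energy above the minimum at the reactant end of the path at ωB97M-V/def2-TZVP//B3LYP-D3(BJ)/def2-SVP in the gas phase.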